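`[CH:6]#[N+:4][NH-:2].CC/[CH:9]=[CH:3]\C>>CC[C@H:9]1[NH:2][N:4]=[CH:6][C@H:3]1C`

`[CH:6]#[N+:4][NH-:2].C/[CH:3]=[CH:9]\C#N>>C[C@H:3]1[CH:6]=[N:4][NH:2][C@H:9]1C#N`

The two reactions shown share their class: either one, taken from left to right as drawn, is a 1,3-dipolar cycloaddition of a nitrile imine to an alkene.

The single change between the two drawings is the group on C9: an ethyl group in the ethyl member, a cyano group in the cyano member. On the left-hand side of each reaction stand two molecules: the nitrile imine, with the chain C6, N4, N2, and an alkene whose double bond joins C3 and C9. On the right-hand side stands one molecule, a five-membered ring of C9, N2, N4, C6 and C3. This ring has two bonds that the left-hand side lacks, C6-C3 and N2-C9. None of the bonds between the labelled atoms is gone: C3-C9 drops to a single bond, C6-N4 is triple on the left and double on the right, and the formal charges on N4 and N2 are absent from the ring. The changed group sits directly on C9, an atom whose bonds change: on the alkene carbon at the left, and on the ring carbon bonded to N2 at the right.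

The reaction energies compared are electronic ones, for the gas phase; the same structures, those optimised at B3LYP-D3(BJ)/def2-SVP, are used at both levels; for both members the reaction energy is taken between the separate, relaxed molecules of the two sides, right-hand side less left-hand side; reaction energies are ranked with their signs, the more negative being the lower, and not ranked at 1.0 kcal/mol or less apart. Taken at M06-2X/def2-TZVP, the reaction energy is -65.6 kcal/mol in the ethyl member's case and -59.2 kcal/mol in the cyano member's: a difference of 6.4 kcal/mol, and the ethyl member lies lower. At ωB97M-V/def2-TZVP the reaction energy of the ethyl member is -68.4 kcal/mol and that of the cyano member -62.7 kcal/mol: the ethyl member is lower in reaction energy by 5.7 kcal/mol. Subtracting the ethyl member's reaction energy from the cyano member's gives the energy of a formal exchange: the cyano member's reaction forwards, the ethyl member's backwards. Putting ωB97M-V/def2-TZVP in place of M06-2X/def2-TZVP shifts the ethyl member's reaction energy by -2.8 kcal/mol and the cyano member's by -3.5 kcal/mol; the difference between the two changes by 0.7 kcal/mol, from +6.4 kcal/mol to +5.7 kcal/mol. Within the class (178 counted pairs from 213 reactions), this change of level shifts a reaction energy by 3.4 kcal/mol and the difference within a pair by 0.2 kcal/mol, median sizes; in eight pairs out of ten the difference changes by at most 0.5 kcal/mol; for the 120 pairs that can be ranked at M06-2X/def2-TZVP, the ranking at ωB97M-V/def2-TZVP is the same in 114, reversed in none and too close to call in 6; this pair is one of the pairs counted for the class. For a pair of the class that was not counted, the difference at ωB97M-V/def2-TZVP can be put equal to the one at M06-2X/def2-TZVP, a rule that is off by 0.5 kcal/mol or less eight times out of ten; the ranking is kept in 114 of 120 ranked pairs; one reaction energy alone shifts by 3.4 kcal/mol in the median, at least double the 0.2 kcal/mol of a difference; whether either level is right in itself, these counts do not say. In this pair the difference changes by 0.7 kcal/mol, outside the rule's 0.5 kcal/mol; and the ethyl member keeps the lower reaction energy from M06-2X/def2-TZVP to ωB97M-V/def2-TZVP.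

How often such an estimate holds was counted on some computed cases of the class; for further cases it may hold less often.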